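`C[N+:4]([B-:2](F)(F)[CH2:7][C:8](c1cccc(C#N)c1)=[CH2:6])=[CH2:5]>>C[N:4]([B:2](F)F)[CH2:5][CH2:6][C:8](c1cccc(C#N)c1)=[CH2:7]`

`C[N+:4]([B-:2](F)(F)[CH2:7][C:8](c1ccccc1)=[CH2:6])=[CH2:5]>>C[N:4]([B:2](F)F)[CH2:5][CH2:6][C:8](c1ccccc1)=[CH2:7]`

One class holds both reactions shown: taken from left to right as drawn, either one is a transfer of the allyl group from boron to the imine carbon within the adduct of an allylborane with an imine, over a ring of six, giving an aminoborane.

The 3-cyanophenyl member and the phenyl member share the same reacting atoms. The left-hand side of each is a single molecule in which B2 carries two fluorines and is bonded to N4 and C7. N4 bears a methyl group and a double bond to the methylene carbon C5. N4 holds a formal positive charge and B2 a formal negative charge. C7 is bonded to C8, which is double-bonded to the methylene carbon C6. The right-hand side of each is again a single molecule, now an aminoborane with neutral N4 and B2.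

The right-hand side has the bond C6-C5, which the left-hand side lacks, and C7-B2 is gone. N4-C5 drops to a single bond, C6-C8 drops to a single bond, and C8-C7 rises to a double bond, which makes C7 the methylene end of the alkene.

The one group that is changed is the aryl group: 3-cyanophenyl in the 3-cyanophenyl member, phenyl in the phenyl member. On both sides it is bonded to C8, an atom whose own bonds change and which stands next to C6 and C7. The cyano group that separates the two members stands further off, on the ring, meta to the ring carbon bonded to C8.

One definition serves both members: right-hand side less left-hand side, taken between the reactant and the product, each at its lowest located minimum; the structures of reactants and products were optimised once, at B3LYP-D3(BJ)/def2-SVP, and both levels use them; what is compared throughout is the electronic reaction energy in the gas phase; lower means further towards the negative; at 1.0 kcal/mol or less apart, two reaction energies are too close to call.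

At B3LYP/def2-SVP the reaction energy of the 3-cyanophenyl member is -23.5 kcal/mol and that of the phenyl member -24.6 kcal/mol: a difference of 1.1 kcal/mol, and the phenyl member lies lower.

Taken at B3LYP-D3(BJ)/def2-SVP, the reaction energy is -24.0 kcal/mol in the 3-cyanophenyl member's case and -24.6 kcal/mol in the phenyl member's: too close to call, the difference being 0.6 kcal/mol.

Run the phenyl member's reaction forwards and the 3-cyanophenyl member's backwards, on paper: the energy of that exchange is the phenyl member's reaction energy less the 3-cyanophenyl member's.

The shifts from B3LYP/def2-SVP to B3LYP-D3(BJ)/def2-SVP are -0.5 kcal/mol (the 3-cyanophenyl member) and 0.0 kcal/mol (the phenyl member); that takes the difference from -1.1 kcal/mol to -0.6 kcal/mol: a change of 0.5 kcal/mol.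

For this class the count runs over 182 pairs, which draw on 134 reactions: the median sizes are 0.6 kcal/mol for the shift of a reaction energy and 0.6 kcal/mol for the change of a difference; in eight pairs out of ten the change stays at 1.5 kcal/mol or less; a lower member can be named at B3LYP/def2-SVP in 123 pairs: at B3LYP-D3(BJ)/def2-SVP the same member is lower in 85, the other in 3, and the call is too close in 35; the pairs counted for the class include this pair.

In the case of one more pair from this class, take the difference as it stands at B3LYP/def2-SVP and use that value at B3LYP-D3(BJ)/def2-SVP: eight pairs out of ten stay within 1.5 kcal/mol; of the 123 ranked pairs the ranking survives in 85; for a single reaction energy the median shift, 0.6 kcal/mol, is not above the 0.6 kcal/mol by which a difference changes; the 1.5 kcal/mol reflects how the differences scatter, not how accurate either level is.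

Held against that rule, this pair's difference changes by 0.5 kcal/mol, within the rule's 1.5 kcal/mol; the ranking that can be given at B3LYP/def2-SVP, with the phenyl member lower, is too close to call at B3LYP-D3(BJ)/def2-SVP.

How often such an estimate holds was counted on some computed cases of the class; for further cases it may hold less often.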